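The first thought on seeing the structures is about what falls apart here: `O=[N+:9]([O-])[C@:2](c1ccoc1)(C1CC1)[C:5](=[O:8])[O-:4]>>[O:8]=[C:5]=[O:4].[O-][N+:9]([O-])=[C:2](c1ccoc1)C1CC1`. The step drawn here, read from left to right, is a loss of carbon dioxide from a nitroacetate anion. On the left, C2 carries four groups: the nitro group through N9, a furan ring, a cyclopropyl ring and the carboxylate carbon C5. The furan ring has five atoms and the cyclopropyl ring has three. C5 holds O4 and O8. On the right stand carbon dioxide, in which O4-C5 has risen to a double bond, and an anion in which C2 is drawn with a double bond to N9 and the double bond from N9 to oxygen has dropped to a single bond. Only C5-C2 breaks in the drawing.

The forecaster reasoned that the electron pair of C5-C2 would stay on C2 and that the nitro group would take it up. It thought that the furan ring should spread that charge further. It argued that four heavy groups on one carbon would make the reactant eager to fall apart. It reasoned that a carboxylate right beside a nitro group should push the same way. The forecaster concluded that all of this should keep the barrier down. The forecaster expected C5-C2 to be well stretched at the saddle point because charge would have to gather on C2 before the nitro group could take it up. It judged that the bond would still be far from broken and that C2 would be only partly flattened. The forecaster concluded that the transition state would be central.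

Energies come next, and unless something else is named, an energy here is an electronic energy at ωB97M-V/def2-TZVP on geometries from B3LYP-D3(BJ)/ma-def2-SVP (with p functions on hydrogen) in a conductor-like polarizable continuum model of water and a barrier is counted from the minimum at the reactant end of the path; the geometries were optimised in that medium too. Start with what the surroundings do to the climb. The barrier, counted from the reactant at its lowest located minimum, rises by 6.6 kcal/mol on the way from the gas phase into a conductor-like polarizable continuum model of dichloromethane, at B3LYP-D3(BJ)/ma-def2-SVP (with p functions on hydrogen), both on the geometries optimised in a conductor-like polarizable continuum model of water, in electronic energy. The second medium gives a figure of its own: the barrier, counted from the reactant at its lowest located minimum, rises by 7.3 kcal/mol on the way from the gas phase into a conductor-like polarizable continuum model of acetonitrile, at B3LYP-D3(BJ)/ma-def2-SVP (with p functions on hydrogen), both on the geometries optimised in a conductor-like polarizable continuum model of water, in electronic energy. The third medium completes the set: the barrier, counted from the reactant at its lowest located minimum, rises by 7.5 kcal/mol on the way from the gas phase into a conductor-like polarizable continuum model of water, at B3LYP-D3(BJ)/ma-def2-SVP (with p functions on hydrogen), both on the geometries optimised in a conductor-like polarizable continuum model of water, in electronic energy. Across the functionals, the barrier in electronic energy above the minimum at the reactant end of the path in a conductor-like polarizable continuum model of water, always with the saddle point and the minima on both sides as optimised at B3LYP-D3(BJ)/ma-def2-SVP (with p functions on hydrogen), comes to 10.4 kcal/mol at B3LYP-D3(BJ)/ma-def2-SVP (with p functions on hydrogen), 13.1 kcal/mol at M06-2X/def2-TZVP, 11.1 kcal/mol at PBE0-D3(BJ)/def2-TZVP, 13.8 kcal/mol at ωB97X-D/def2-TZVP and 15.0 kcal/mol at ωB97M-V/def2-TZVP. The blind forecast of 22.0 kcal/mol for the barrier in electronic energy above the minimum at the reactant end of the path at ωB97M-V/def2-TZVP//B3LYP-D3(BJ)/ma-def2-SVP (with p functions on hydrogen) in a conductor-like polarizable continuum model of water turned out 7.0 kcal/mol too high.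

The far end of the path is the next question. The step comes with a reaction energy of 3.8 kcal/mol at ωB97M-V/def2-TZVP//B3LYP-D3(BJ)/ma-def2-SVP (with p functions on hydrogen) in a conductor-like polarizable continuum model of water, in electronic energy, between the minima at the two ends of the path.

Now for the bond that breaks, the one a chemist would want to measure with a ruler. The optimised structures have C5-C2 at 1.60 Å at the reactant end of the path and C5-C2 at 2.15 Å at the transition state. The forecast of 2.15 Å for C5-C2 turned out exactly right, which counts as a hit.

Lengths give only part of the story, and the electrons give the rest. The charges are IAO charges and the bond orders are of Wiberg's kind, in the IAO basis, at B3LYP-D3(BJ)/ma-def2-SVP (with p functions on hydrogen). How far have the bonds come at the saddle point? The two bonds at C2 come out as C5-C2 with a bond order of 0.32 at the transition state and C2-N9 with a bond order of 1.13. The two carbon-oxygen bonds of the leaving group show O4-C5 with a bond order of 1.74 and O8-C5 with a bond order of 1.73. Turning to the atoms, the calculation places 0.02 e on C2 at the reactant end of the path next to -0.06 e on C2 at the transition state. The carboxylate carbon shows 0.52 e on C5 at the reactant end of the path against 0.59 e on C5 at the transition state. Back to the breaking bond, C5-C2 stands at 62% of its change in bond order. Along the path the bonds change in one stage. The blind forecast that the transition state would be central does not hold: the saddle point is late.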